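Four bonds have to be looked at in `C[C@:7]1(c2ccc(F)cc2)[CH:8]=[CH:9][O:1]1>>C/[C:7](c1ccc(F)cc1)=[CH:8]/[CH:9]=[O:1]`: O1-C7, O1-C9, C8-C7 and C9-C8. Of these, O1-C7 is the one that has to be broken, and no bond has to be made between atoms that are not joined already. As drawn, from left to right, this step is a four-electron ring opening of a 2H-oxete.

The reactant is a small ring of four atoms, O1, C7, C8 and C9, with the oxygen O1 bonded to both C7 and C9. C8 and C9 are joined by the one double bond of the ring, and each of them carries a single hydrogen. C7 is the saturated ring carbon. Beyond O1 and C8 it carries a methyl group and a phenyl ring with fluorine para to the link to C7, so C7 has four different substituents and is a stereocentre, drawn as one enantiomer. No bond inside the methyl group or the aryl ring changes between the two sides, and neither side carries a formal charge.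

O1-C7 breaks, and the four-membered ring is gone. In the same step O1-C9 rises to a double bond, C8-C7 rises to a double bond and C9-C8 drops to a single bond. The product `C/[C:7](=[CH:8]/[CH:9]=[O:1])c1ccc(F)cc1` is an unsaturated aldehyde: C9 now bears O1 as its carbonyl oxygen, and C7 is a doubly bonded carbon with the methyl group and the aryl ring, no longer a stereocentre. As drawn, the aryl ring stands on the same side of C8-C7 as C9, and the methyl group stands opposite.

Both barriers are electronic energies in the gas phase, counted from the reactant at its lowest located minimum, on geometries from B3LYP-D3(BJ)/def2-SVP. 28.6 kcal/mol at M06-2X/def2-TZVP, 25.8 kcal/mol at ωB97M-V/def2-TZVP: this step's barrier moves by -2.8 kcal/mol between the two. Its class, 206 steps computed alike, has a median of -2.7 kcal/mol for that change, with eight of ten from -3.1 kcal/mol to -2.3 kcal/mol: this step lies inside that span. For a next step of this class computed alike: add the class's median to the barrier at M06-2X/def2-TZVP and allow for 0.4 kcal/mol: so near the sum came to the barrier at ωB97M-V/def2-TZVP in eight of ten or more of these steps. For this step too the sum came within the allowance: 25.9 kcal/mol, 0.1 kcal/mol from its barrier at ωB97M-V/def2-TZVP.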